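Start with me at the reactant end of the path and read the reaction as drawn: `[CH2:6]=[O+:7][O-:9].CC(=O)O[CH:1]=[CH2:8]>>CC(=O)O[C@@H:1]1[CH2:6][O:7][O:9][CH2:8]1`. Take the left-hand side partner by partner. One partner, `[CH2:6]=[O+:7][O-:9]`, is a chain of three heavy atoms: the methylene carbon C6 is double-bonded to O7, which carries the formal positive charge, and O7 is bonded to O9, which carries the formal negative charge. The other partner, `[CH2:8]=[CH:1]OC(C)=O`, has a carbon-carbon double bond between C1 and C8. C1 carries the acetoxy group through its oxygen, and C8 is a methylene end.

Now read the right-hand side, `CC(=O)O[CH:1]1[CH2:6][O:7][O:9][CH2:8]1`. The drawn product holds a five-membered ring with two neighbouring oxygens in it, and the acetoxy group hangs on that ring. Go round the ring by its labels: C1, C6, O7, O9, C8, and back to C1. The formal charges of the left-hand side are gone, the acetoxy group is drawn alike on both sides, and no atom leaves.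

Compare the two sides atom by atom and you can list the changes. Two bonds form: C6-C1 and O9-C8. C6-O7 drops to a single bond, and C1-C8 drops to a single bond. Keep those four bonds in view.

The step drawn here, read from left to right, is a 1,3-dipolar cycloaddition of a carbonyl oxide to an alkene. The transition state on this path is the exo one, with acetoxy as the reference group. The path runs in one stage.

You need two conventions now. By bond order is meant the Wiberg bond order in the IAO basis. Unless something else is named, an energy here is an electronic energy at B3LYP-D3(BJ)/def2-SVP in the gas phase, and a barrier is counted from the complex of the two partners.

Take the pairs C6 with C1 and O9 with C8: at 1% of the stretch of the path in which the bonds change the electronic energy at B3LYP-D3(BJ)/def2-SVP in the gas phase is 0.6 kcal/mol above the complex of the two partners, with C6-C1 at 2.69 Å (bond order 0.09), O9-C8 at 2.59 Å (0.09).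

Where on the way to the new bonds C6-C1 and O9-C8 does the transition state lie? The transition state lies at 29% of the stretch of the path in which the bonds change. And how far have the changes in C6-C1, O9-C8, C6-O7 and C1-C8 come there? Judged by how far the bond changes have come at the transition state, 21% on average (under 40% early, over 60% late), the transition state is early; the per cent of the stretch says where it lies on the way, which is another measure.

How high is the barrier on the way to C6-C1 and O9-C8? The calculation gives a barrier of 1.9 kcal/mol in electronic energy above the complex of the two partners at B3LYP-D3(BJ)/def2-SVP in the gas phase. Beside it stands a barrier of 3.7 kcal/mol in electronic energy above the complex of the two partners at ωB97M-V/def2-TZVP//B3LYP-D3(BJ)/def2-SVP in the gas phase.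

Then look again at C6-C1 and O9-C8: at 74% of the stretch of the path in which the bonds change the electronic energy at B3LYP-D3(BJ)/def2-SVP in the gas phase is 20.4 kcal/mol below the complex of the two partners, with C6-C1 at 1.85 Å (bond order 0.78), O9-C8 at 1.87 Å (0.74).

Mind you, at 74% of that stretch the path is not yet at its end: the energy there lies 38.5 kcal/mol above the minimum at the product end of the path. Over the whole step you get a -58.9 kcal/mol reaction energy in electronic energy between the minima at the two ends of the path at B3LYP-D3(BJ)/def2-SVP in the gas phase.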